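The first thought on seeing `c1coc([C:9](=[CH:10]/[CH:3]=[CH2:11])/[CH:6]=[CH:1]\[CH3:8])n1>>c1coc([C:9](/[CH:10]=[CH:3]\[CH3:11])=[CH:6]/[CH:1]=[CH2:8])n1` would be of one hydrogen travelling the whole length of a conjugated chain while the double bonds shift along it.

What do the drawn structures say? H8 is bonded to the methyl carbon C8 in the reactant and to the end carbon C11 in the product. Between these two carbons run C1, C6, C9, C10 and C3. The chain counts seven carbons. The oxazole ring is bonded to C9, the middle atom of that chain. The H8-C11 bond forms and the H8-C8 bond breaks. C8-C1, C6-C9 and C10-C3 each rise to a double bond, while C1-C6, C9-C10 and C3-C11 each drop to a single bond. Both sides of the arrow carry the same plain structure, `C=C/C=C(\C=C/C)c1ncco1`.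

The step drawn here, read from left to right, is a [1,7]-sigmatropic hydrogen shift.

What would somebody with only the structures expect of the transition state? The forecaster reasoned that reactant and product are one and the same molecule, so the transition state should lie midway between them. It reasoned that the two bonds to H8 should then have equal lengths. Each of them was expected to be stretched past a normal carbon-hydrogen bond and still be a partial bond.

And the barrier? The forecaster pictured the chain coiled into a helix for the hydrogen to pass from one end to the other. That coiling should cost energy. The forecaster thought that a hydrogen transfer between two carbons would carry a cost of its own. The oxazole ring on C9 was thought to ease the climb somewhat through its conjugation with the chain.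

Now the two bonds to H8 in the calculation. The ends of the path frame the question, with an H8-C8 distance of 1.11 Å at the reactant end of the path and an H8-C11 distance of 1.11 Å at the product end of the path. Between them lies the transition state, with an H8-C11 distance of 1.37 Å at the transition state, and the forecast of 1.42 Å for H8-C11 was 0.05 Å too long, which counts as a hit. On the side of C8 the optimised structure has an H8-C8 distance of 1.37 Å, and the forecast of 1.42 Å for H8-C8 was 0.05 Å too long, which counts as a hit. Side by side, H8-C11 at the transition state, 1.37 Å, and H8-C8, 1.37 Å, are about the same.

The next question concerns the whole chain, and the bond orders are of Wiberg's kind, in the IAO basis and the charges are IAO charges, at B3LYP-D3(BJ)/def2-SVP. At the transition state the two bonds to H8 show H8-C11 with a bond order of 0.46 at the transition state and H8-C8 with a bond order of 0.45. The three chain bonds that end up double show C8-C1 with a bond order of 1.36, C6-C9 with a bond order of 1.34 and C10-C3 with a bond order of 1.48. The three that end up single show C1-C6 with a bond order of 1.48, C9-C10 with a bond order of 1.34 and C3-C11 with a bond order of 1.35.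

How far along is each bond to H8? H8-C11 has covered 49% of the way to its product bond order, and H8-C8 has covered 52% of the way to its product bond order. On average the two forming and breaking bonds stand at 50% of their change in bond order. What kind of transition state is this? The blind forecast that the transition state would be central holds: this is a central transition state. On the shape of the route, the path runs in one stage.

Charges come next. The migrating hydrogen carries 0.14 e on H8 at the reactant end of the path and 0.16 e on H8 at the transition state. The carbon it leaves carries -0.39 e on C8 at the reactant end of the path and -0.33 e on C8 at the transition state. The carbon it reaches carries -0.27 e on C11 at the reactant end of the path and -0.33 e on C11 at the transition state.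

What remains is the height of the climb, and energies are given in electronic energy at ωB97M-V/def2-TZVP//B3LYP-D3(BJ)/def2-SVP in the gas phase, unless something else is named, and a barrier is counted from the reactant at its lowest located minimum. Setting reactant against product, the calculation arrives at a reaction energy of 0.0 kcal/mol in electronic energy between the separate, relaxed molecules of the two sides at ωB97M-V/def2-TZVP//B3LYP-D3(BJ)/def2-SVP in the gas phase.

Does a surrounding medium move the climb? Going from the gas phase to the SMD (solvation model based on density) continuum model of acetonitrile at B3LYP-D3(BJ)/def2-SVP, in electronic energy, moves the barrier, counted from the reactant at its lowest located minimum, by 0.0 kcal/mol, which counts as about the same. Next, going from the gas phase to the SMD (solvation model based on density) continuum model of toluene at B3LYP-D3(BJ)/def2-SVP, in electronic energy, moves the barrier, counted from the reactant at its lowest located minimum, by 0.2 kcal/mol, which counts as about the same.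

That leaves the choice of functional and basis set. With the saddle point and the minima on both sides kept as optimised at B3LYP-D3(BJ)/def2-SVP, the barrier in electronic energy above the reactant at its lowest located minimum in the gas phase comes to 20.6 kcal/mol at B3LYP-D3(BJ)/def2-SVP, 22.0 kcal/mol at B3LYP-D3(BJ)/6-31G(d), 23.0 kcal/mol at B3LYP-D3(BJ)/def2-TZVP, 23.6 kcal/mol at ωB97X-D/def2-SVP and 28.0 kcal/mol at ωB97M-V/def2-TZVP. The blind forecast of 22.0 kcal/mol for the barrier in electronic energy above the reactant at its lowest located minimum at ωB97M-V/def2-TZVP//B3LYP-D3(BJ)/def2-SVP in the gas phase was 6.0 kcal/mol too low.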